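How high is the barrier of `C=CC[N:1]=[N+:7]=[N-:2].N#Cc1cccc([C:4]#[CH:5])c1>>C=CC[n:1]1[n:7][n:2][cH:5][c:4]1-c1cccc(C#N)c1`, and what does each way of quoting that barrier give?

In the azide, N1 carries the allyl group, N7 stands in the middle of the nitrogen chain, and N2 is the bare terminal nitrogen. In the alkyne, C4 carries the aryl ring with its cyano group in the meta position, and C5 carries a hydrogen. In the drawn product, N1-C4 and N2-C5 are new bonds, and the new ring holds five atoms: N1, N7, N2, C5 and C4. As drawn, from left to right, this step is a 1,3-dipolar cycloaddition of an azide to an alkyne.

The forecaster reasoned that C4 next to N1 would bring the aryl and allyl groups close in the transition state. It expected a penalty from that closeness and from a twisted arene, with the barrier pushed up. The forecaster reasoned that two pi bonds traded for two sigma bonds and a new ring should release energy. It expected some offset from lost conjugation between arene and alkyne and from the same closeness, with the net reaction energy still negative.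

Unless the sentence names something else, read every energy as electronic energy at ωB97M-V/def2-TZVP on geometries from B3LYP-D3(BJ)/def2-SVP in the gas phase and every barrier as measured from the separated molecules. The calculation gives a barrier of 18.2 kcal/mol at ωB97M-V/def2-TZVP//B3LYP-D3(BJ)/def2-SVP in the gas phase, in electronic energy, above the separated molecules. On the height of the saddle point, the blind forecast of 26.5 kcal/mol for the barrier in electronic energy above the separated molecules at ωB97M-V/def2-TZVP//B3LYP-D3(BJ)/def2-SVP in the gas phase came out 8.3 kcal/mol too high.

The kind of energy is the first choice. Zero-point energy comes first and gives a barrier of 18.7 kcal/mol at ωB97M-V/def2-TZVP//B3LYP-D3(BJ)/def2-SVP in the gas phase, in electronic energy with zero-point energy, above the separated molecules. Enthalpy comes next, with a barrier of 18.4 kcal/mol at ωB97M-V/def2-TZVP//B3LYP-D3(BJ)/def2-SVP in the gas phase, in enthalpy, above the separated molecules. The free energy of activation is the difference in Gibbs free energy between the saddle point and the separated reactants, with thermal and entropic terms included, for a chosen standard state. Free energy then gives a barrier of 31.1 kcal/mol at ωB97M-V/def2-TZVP//B3LYP-D3(BJ)/def2-SVP in the gas phase, in free energy (harmonic, 1 atm), above the separated molecules. Another treatment of the low modes yields a barrier of 32.5 kcal/mol at ωB97M-V/def2-TZVP//B3LYP-D3(BJ)/def2-SVP in the gas phase, in free energy (low modes after Grimme, 1 atm), above the separated molecules. The standard state is the last choice: the harmonic route yields a barrier of 29.2 kcal/mol at ωB97M-V/def2-TZVP//B3LYP-D3(BJ)/def2-SVP in the gas phase, in free energy (harmonic, 1 M), above the separated molecules, and the other route a barrier of 30.6 kcal/mol at ωB97M-V/def2-TZVP//B3LYP-D3(BJ)/def2-SVP in the gas phase, in free energy (low modes after Grimme, 1 M), above the separated molecules.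

The level of theory is the second choice. One set of structures, the saddle point and the minima on both sides as optimised at B3LYP-D3(BJ)/def2-SVP, gives a barrier in electronic energy above the separated molecules in the gas phase of 12.2 kcal/mol at B3LYP-D3(BJ)/def2-SVP, 16.3 kcal/mol at M06-2X/6-31G(d), 20.9 kcal/mol at M06-2X/def2-TZVP and 18.2 kcal/mol at ωB97M-V/def2-TZVP. Two comparisons with the geometry's own level complete this part. Set against B3LYP-D3(BJ)/def2-SVP, M06-2X/6-31G(d)//B3LYP-D3(BJ)/def2-SVP raises the barrier, counted from the separated molecules, by 4.1 kcal/mol; both barriers are in electronic energy in the gas phase. Next, set against B3LYP-D3(BJ)/def2-SVP, M06-2X/def2-TZVP//B3LYP-D3(BJ)/def2-SVP raises the barrier, counted from the separated molecules, by 8.7 kcal/mol; both barriers are in electronic energy in the gas phase.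

Continuum media come last. Going from the gas phase to a conductor-like polarizable continuum model of toluene at B3LYP-D3(BJ)/def2-SVP, in electronic energy, raises the barrier, counted from the separated molecules, by 1.2 kcal/mol; going from the gas phase to the SMD (solvation model based on density) continuum model of toluene at B3LYP-D3(BJ)/def2-SVP, in electronic energy, moves the barrier, counted from the separated molecules, by 0.4 kcal/mol: the two values count as about the same. Then, going from the gas phase to a conductor-like polarizable continuum model of acetonitrile at B3LYP-D3(BJ)/def2-SVP, in electronic energy, raises the barrier, counted from the separated molecules, by 2.0 kcal/mol; going from the gas phase to the SMD (solvation model based on density) continuum model of acetonitrile at B3LYP-D3(BJ)/def2-SVP, in electronic energy, raises the barrier, counted from the separated molecules, by 1.1 kcal/mol.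

Where does the step lead? The step ends with a reaction energy of -66.8 kcal/mol at B3LYP-D3(BJ)/def2-SVP in the gas phase, in electronic energy, between the minima at the two ends of the path. It also shows a reaction energy of -69.2 kcal/mol at ωB97M-V/def2-TZVP//B3LYP-D3(BJ)/def2-SVP in the gas phase, in electronic energy, between the minima at the two ends of the path. The step closes on a reaction energy of -74.9 kcal/mol at ωB97M-V/def2-TZVP//B3LYP-D3(BJ)/def2-SVP in the gas phase, in electronic energy, between the separate, relaxed molecules of the two sides. The blind forecast of -60.0 kcal/mol for the reaction energy in electronic energy between the separate, relaxed molecules of the two sides at ωB97M-V/def2-TZVP//B3LYP-D3(BJ)/def2-SVP in the gas phase came out 14.9 kcal/mol too high.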